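`C[C:8](C)=[S+:2][O-:9].C[C:1]#[C:5]c1ccccn1`

At the saddle point of this step the reacting atoms form a ring of five, C8, S2, O9, C5 and C1, in the reaction `C[C:8](C)=[S+:2][O-:9].C[C:1]#[C:5]c1ccccn1>>C[C:8]1(C)[S:2][O:9][C:5](c2ccccn2)=[C:1]1C`. On the left, C8 carries two methyl groups and is doubly bonded to S2, which bears a positive formal charge and is singly bonded to O9, the bearer of a negative one. In the partner, C1 and C5 share a triple bond; C1 carries a methyl group, and C5 carries a pyridine ring through the ring carbon next to nitrogen. On the right, C8-C1 is a new bond and O9-C5 is a new bond. C8-S2 drops to a single bond, and C1-C5 drops to a double bond. The drawing of the product carries no formal charges. The step drawn here, read from left to right, is a 1,3-dipolar cycloaddition of a sulfine (a thiocarbonyl oxide) to an alkyne.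

How high is the barrier to this step, and how far does that number shift from one level of theory to another? What energy separates the two sides? The saddle point and the minima on both sides were optimised at B3LYP-D3(BJ)/def2-SVP. Two further levels enter as single points on those geometries: ωB97X-D/6-311+G(d,p) and ωB97X-D/def2-TZVP. What follows is electronic energy at B3LYP-D3(BJ)/def2-SVP in the gas phase wherever nothing else is named, with each barrier counted from the separated molecules.

The shifts come in that order. Set against B3LYP-D3(BJ)/def2-SVP, ωB97X-D/6-311+G(d,p)//B3LYP-D3(BJ)/def2-SVP raises the barrier, counted from the separated molecules, by 7.6 kcal/mol, both in electronic energy in the gas phase. With the other basis set, set against B3LYP-D3(BJ)/def2-SVP, ωB97X-D/def2-TZVP//B3LYP-D3(BJ)/def2-SVP raises the barrier, counted from the separated molecules, by 13.7 kcal/mol, both in electronic energy in the gas phase. Now the barriers themselves. The starting point for both shifts is a barrier in electronic energy above the separated molecules at B3LYP-D3(BJ)/def2-SVP in the gas phase that comes to 14.8 kcal/mol. The same saddle point then carries a barrier in electronic energy above the separated molecules at ωB97X-D/6-311+G(d,p)//B3LYP-D3(BJ)/def2-SVP in the gas phase that comes to 22.4 kcal/mol. The last entry for it is a barrier in electronic energy above the separated molecules at ωB97X-D/def2-TZVP//B3LYP-D3(BJ)/def2-SVP in the gas phase that comes to 28.5 kcal/mol.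

There remains the far end of the step, the product with its two new bonds. The calculation assigns it a reaction energy in electronic energy between the separate, relaxed molecules of the two sides at B3LYP-D3(BJ)/def2-SVP in the gas phase that comes to -58.6 kcal/mol. Next in the same order of levels comes a reaction energy in electronic energy between the separate, relaxed molecules of the two sides at ωB97X-D/6-311+G(d,p)//B3LYP-D3(BJ)/def2-SVP in the gas phase that comes to -54.4 kcal/mol. The final entry is a reaction energy in electronic energy between the separate, relaxed molecules of the two sides at ωB97X-D/def2-TZVP//B3LYP-D3(BJ)/def2-SVP in the gas phase that comes to -43.9 kcal/mol.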